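A: The step as drawn is `CS[C:2]([O:9][CH2:6][C:4](C(F)(F)F)=[CH2:1])=[S:7]>>CS[C:2](=[O:9])[S:7][CH2:1][C:4](C(F)(F)F)=[CH2:6]`. C2 carries a methylthio group and sits between O9 and S7. C4 sits between C6 and C1 and bears the trifluoromethyl group.

B: Which bonds have to change?

A: S7-C1 forms and O9-C6 breaks. C2-O9 rises to a double bond and S7-C2 drops to a single bond. C4-C1 drops to a single bond and C6-C4 rises to a double bond. At the transition state the reacting atoms form a ring of six atoms, a chair.

A: The step drawn here, read from left to right, is a concerted [3,3] rearrangement of an O-allylic thiono compound to the S-allylic thiolo compound.

B: What would one expect from the structures alone?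

A: The forecaster reasoned that the new carbonyl would be far stronger than the thiocarbonyl. It reasoned that this gain would outweigh the weaker single bond to sulfur. It thought the trifluoromethyl group on C4 would contribute little to the reaction energy because C4 would stay doubly bonded. The forecaster concluded that the step would run downhill.

B: And the climb to the saddle point?

A: The forecaster pictured sulfur reaching C1 easily with oxygen leaving C6 in the same motion. It argued that the trifluoromethyl group would withdraw density from the allyl fragment. It concluded that this would slightly disfavor the partly polarized transition state and put the barrier a little above that of an unsubstituted allyl analogue.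

B: How high is the climb in the calculation?

A: Unless something else is named, an energy here is an electronic energy at ωB97M-V/def2-TZVP on geometries from B3LYP-D3(BJ)/def2-SVP in the gas phase, and a barrier is counted from the reactant at its lowest located minimum. On that footing the step has a barrier of 29.7 kcal/mol in electronic energy above the reactant at its lowest located minimum at ωB97M-V/def2-TZVP//B3LYP-D3(BJ)/def2-SVP in the gas phase. The blind forecast of 27.0 kcal/mol for the barrier in electronic energy above the reactant at its lowest located minimum at ωB97M-V/def2-TZVP//B3LYP-D3(BJ)/def2-SVP in the gas phase lies 2.7 kcal/mol under the calculated value.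

B: What do other levels give on the same structures?

A: Keeping the structures of the saddle point and of the minima on both sides as B3LYP-D3(BJ)/def2-SVP gave them, the barrier in electronic energy above the reactant at its lowest located minimum in the gas phase is 25.6 kcal/mol at B3LYP-D3(BJ)/def2-SVP, 31.0 kcal/mol at M06-2X/6-31G(d), 28.0 kcal/mol at PBE0-D3(BJ)/def2-SVP, 26.3 kcal/mol at PBE0-D3(BJ)/def2-TZVP and 29.7 kcal/mol at ωB97M-V/def2-TZVP.

B: And measured against the level that supplied the geometries?

A: Take them in turn. Going from B3LYP-D3(BJ)/def2-SVP to M06-2X/6-31G(d)//B3LYP-D3(BJ)/def2-SVP, in electronic energy in the gas phase, raises the barrier, counted from the reactant at its lowest located minimum, by 5.4 kcal/mol. Next, going from B3LYP-D3(BJ)/def2-SVP to PBE0-D3(BJ)/def2-SVP//B3LYP-D3(BJ)/def2-SVP, in electronic energy in the gas phase, raises the barrier, counted from the reactant at its lowest located minimum, by 2.4 kcal/mol. Then, going from B3LYP-D3(BJ)/def2-SVP to PBE0-D3(BJ)/def2-TZVP//B3LYP-D3(BJ)/def2-SVP, in electronic energy in the gas phase, moves the barrier, counted from the reactant at its lowest located minimum, by 0.7 kcal/mol, which counts as about the same.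

B: What happens with a continuum around the molecule?

A: Four settings enter. Going from the gas phase to a conductor-like polarizable continuum model of acetonitrile at B3LYP-D3(BJ)/def2-SVP, in electronic energy, lowers the barrier, counted from the reactant at its lowest located minimum, by 1.4 kcal/mol. Beside it, going from the gas phase to the SMD (solvation model based on density) continuum model of acetonitrile at B3LYP-D3(BJ)/def2-SVP, in electronic energy, lowers the barrier, counted from the reactant at its lowest located minimum, by 1.7 kcal/mol. For the other solvent, going from the gas phase to a conductor-like polarizable continuum model of toluene at B3LYP-D3(BJ)/def2-SVP, in electronic energy, moves the barrier, counted from the reactant at its lowest located minimum, by 0.8 kcal/mol, which counts as about the same, and going from the gas phase to the SMD (solvation model based on density) continuum model of toluene at B3LYP-D3(BJ)/def2-SVP, in electronic energy, moves the barrier, counted from the reactant at its lowest located minimum, by 0.8 kcal/mol, which counts as about the same.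

B: Where does the step lead?

A: The step shows a reaction energy in electronic energy between the minima at the two ends of the path at ωB97M-V/def2-TZVP//B3LYP-D3(BJ)/def2-SVP in the gas phase that comes to -19.4 kcal/mol. It also shows a reaction energy in electronic energy between the minima at the two ends of the path at B3LYP-D3(BJ)/def2-SVP in the gas phase that comes to -17.6 kcal/mol. Next comes a reaction energy in electronic energy between the separate, relaxed molecules of the two sides at ωB97M-V/def2-TZVP//B3LYP-D3(BJ)/def2-SVP in the gas phase that comes to -16.0 kcal/mol. The blind forecast of -13.0 kcal/mol for the reaction energy in electronic energy between the separate, relaxed molecules of the two sides at ωB97M-V/def2-TZVP//B3LYP-D3(BJ)/def2-SVP in the gas phase lies 3.0 kcal/mol over the calculated value.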